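`CO[C@@:7]1(c2ccco2)[CH:1]=[CH:4][C:3]1=O`

The bond to be broken is C3-C7, and the bonds whose drawn order changes are C3-C4, C1-C7 and C4-C1, as labelled in `CO[C@@:7]1(c2ccco2)[CH:1]=[CH:4][C:3]1=O>>CO/[C:7](c1ccco1)=[CH:1]/[CH:4]=[C:3]=O`. The step drawn here, read from left to right, is an electrocyclic ring opening of a cyclobutenone to a vinylketene. The reactant, `CO[C@@:7]1(c2ccco2)[CH:1]=[CH:4][C:3]1=O`, holds a four-membered ring of C7, C1, C4 and C3. C3 is the carbonyl carbon of that ring, and it is joined to C4 and C7. C1 and C4 each carry one hydrogen, and a ring double bond links them. C7 is the saturated stereocentre: beyond its ring bonds to C1 and C3, it bears a methoxy group and a furan ring attached through the carbon next to the furan oxygen. In the product, `CO/[C:7](=[CH:1]/[CH:4]=[C:3]=O)c1ccco1`, the ring is gone: C3-C7 breaks. C1-C7 rises to a double bond, C4-C1 drops to a single bond, and C3-C4 rises to a double bond. C3 now bears C4 and the carbonyl oxygen, with a double bond to each, and C7 bears the methoxy group and the furan ring on the new alkene end. As drawn, the methoxy group lies trans to C4 across C1-C7. Both barriers are electronic energies in the gas phase, counted from the minimum at the reactant end of the path, on geometries from B3LYP-D3(BJ)/def2-SVP. This step's barrier reads 20.3 kcal/mol at B3LYP-D3(BJ)/def2-SVP and 19.2 kcal/mol at B3LYP-D3(BJ)/def2-TZVP, a move by -1.1 kcal/mol. In its class 127 steps are computed alike, median move -1.4 kcal/mol; eight of ten moves range from -1.9 kcal/mol to -1.1 kcal/mol: this step lies at the upper edge of that span. For a next step of this class computed alike, add the class's median to its barrier at B3LYP-D3(BJ)/def2-SVP and allow 0.5 kcal/mol either way for the barrier at B3LYP-D3(BJ)/def2-TZVP: the sum lay that near in eight of ten or more of the steps counted. Before anything is added, this step's two barriers stand 1.1 kcal/mol apart; the sum comes to 18.9 kcal/mol with the median, 0.3 kcal/mol away: within the allowance. This step is one of the 127 steps counted.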